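`COC(=O)[C:2](C#N)=[N+:9]=[N-:4].C[C:5](C1CC1)=[S:6]`

Five atoms make up the ring in which the bonds change: C2, N9, N4, C5 and S6. The drawn reaction is `COC(=O)[C:2](C#N)=[N+:9]=[N-:4].C[C:5](C1CC1)=[S:6]>>COC(=O)[C@@:2]1(C#N)[N:9]=[N:4][C@:5](C)(C2CC2)[S:6]1`. The step drawn here, read from left to right, is a 1,3-dipolar cycloaddition of a diazo compound to a thiocarbonyl group. Partner A is `COC(=O)[C:2](C#N)=[N+:9]=[N-:4]`, which bears C2, N4 and N9, and partner B is `C[C:5](=[S:6])C1CC1`, which bears C5 and S6. In partner A, C2 carries an ester group and a cyano group, and the drawing puts a formal positive charge on N9 and a formal negative charge on N4. In partner B, C5 carries a methyl group and a cyclopropyl group and is double-bonded to S6. The two partners must be joined at both ends of the ring: C2-S6 forms on one side and N4-C5 forms on the other. C2-N9 drops to a single bond, S6-C5 drops to a single bond, and N9-N4 is drawn double on both sides of the arrow. Each of C2 and C5 ends with four different substituents.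

Bond orders are Wiberg bond orders in the IAO basis and charges are IAO charges, at B3LYP-D3(BJ)/def2-SVP. How long are the two new bonds at the saddle point, and how far has each come? Does one of them close while the other waits? Which partner gives electrons? How high is the climb, and where does the step end?

The saddle point, with a single imaginary frequency of 374i cm-1, has C2-S6 at 2.41 Å and N4-C5 at 2.06 Å at the transition state. The finished ring has C2-S6 measuring 1.84 Å at the product end of the path and N4-C5 measuring 1.47 Å. For the two new links, the bond order of N4-C5 at the transition state, 0.41, is larger than that of C2-S6, 0.35. Of the bonds already present, the saddle point holds a bond order of 1.19 for C2-N9 at the transition state, a bond order of 1.39 for S6-C5 and a bond order of 2.25 for N9-N4. The two forming bonds have made 39% of their change in bond order on average, and at the transition state, N4-C5 and C2-S6 are about equally far along. On the timing of the two closures, along the path the bonds change in one stage, and along the path N4-C5 and C2-S6 change together. The transition state is early.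

Unless something else is named, barriers are counted from the complex of the two partners and given in electronic energy, in the gas phase, at ωB97X-D/def2-SVP//B3LYP-D3(BJ)/def2-SVP. The climb to the saddle point comes out as a barrier of 23.1 kcal/mol in electronic energy above the complex of the two partners at ωB97X-D/def2-SVP//B3LYP-D3(BJ)/def2-SVP in the gas phase.

On the direction of electron flow, the gap from the HOMO of partner B to the LUMO of partner A at B3LYP-D3(BJ)/def2-SVP, 2.9 eV, is smaller than the gap from the HOMO of partner A to the LUMO of partner B at B3LYP-D3(BJ)/def2-SVP, 5.7 eV. The net charges across the saddle point are a net charge of 0.02 e on partner A at the transition state and a net charge of -0.02 e on partner B at the transition state.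

Beyond the saddle point lies the closed ring, and the step ends with a -10.2 kcal/mol reaction energy in electronic energy between the minima at the two ends of the path at ωB97X-D/def2-SVP//B3LYP-D3(BJ)/def2-SVP in the gas phase.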